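On seeing `CCCc1cc[n:5]cc1.[CH2:2]1[O:4][O:9]1>>CCCc1cc[n+:5]([O-:4])cc1.[CH2:2]=[O:9]`, the forecaster thought of the lone pair on N5 attacking O4 along the axis of the weak oxygen-oxygen bond. The step drawn here, read from left to right, is an oxidation of a pyridine at nitrogen to its N-oxide by a dioxirane. Partner A is `CCCc1cc[n:5]cc1`, which bears N5, and partner B is `[CH2:2]1[O:4][O:9]1`, which bears C2, O4 and O9. As drawn, the six-membered ring of partner A has a propyl group on the carbon opposite N5, and the three-membered ring of partner B is closed by C2, O4 and O9. N5-O4 forms while O4-O9 and O4-C2 break, so O4 passes from one partner to the other, and O9-C2 rises to a double bond in formaldehyde.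

The forecaster reasoned that O4-O9 should be the bond mainly broken at the transition state, in the manner of a displacement at oxygen. It argued that the electrons released from that bond would collapse onto C2 to build the carbonyl. The forecaster expected O4-C2 to be stretched only slightly at the transition state, because a strong single bond would be converted to a double bond only once O4 had largely departed. The forecaster judged the step strongly exothermic, with a peroxide ring traded for a carbonyl and a dative nitrogen-oxygen bond. It concluded that the transition state should be early and that the new N5-O4 bond should still be long there. The forecaster thought the propyl group would enrich the lone pair on N5 a little. It judged a pyridine nitrogen a modest nucleophile all the same. It pictured partner B as an aggressive oxidant, with no alkyl group on its carbon. From these points it inferred a barrier estimate in enthalpy above the complex of the two partners.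

The computed path ends with N5-O4 at 1.28 Å at the product end of the path, and the optimised structure on the way there has N5-O4 at 1.78 Å at the transition state. The forecast of 2.00 Å for N5-O4 turned out 0.22 Å too long. For the link from O4 to C2 the calculation begins with O4-C2 at 1.38 Å at the reactant end of the path and comes to O4-C2 at 1.45 Å at the transition state. The forecast of 1.50 Å for O4-C2 turned out 0.05 Å too long, which counts as a hit. The peroxide link has O4-O9 at 1.49 Å at the reactant end of the path and O4-O9 at 1.94 Å at the transition state.

How far have the bonds come? By bond order is meant the Wiberg bond order in the IAO basis, by charge the IAO charge, at B3LYP-D3(BJ)/def2-SVP. Bond by bond, the structure carries a bond order of 0.51 for N5-O4 at the transition state, a bond order of 0.45 for O4-O9 and a bond order of 0.84 for O4-C2. Beside these stands a bond order of 1.19 for O9-C2. N5-O4 stands at 41% of its change in bond order, O4-O9 stands at 56% of its change in bond order and O4-C2 stands at 13% of its change in bond order. The three forming and breaking bonds have made 37% of their change in bond order on average. The blind forecast that the transition state would be early holds: the saddle point is early. Along the path the bonds change in one stage, and along the path O4-C2 lags behind O4-O9.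

Charge moves between the partners as well. The nitrogen goes from a charge of -0.29 e on N5 at the reactant end of the path to a charge of -0.01 e on N5 at the transition state. The departing ring oxygen goes from a charge of -0.23 e on O9 at the reactant end of the path to a charge of -0.48 e on O9 at the transition state. Partner A has given up 0.48 e of charge at the transition state. On the frontier orbitals, the gap from the HOMO of partner A to the LUMO of partner B at B3LYP-D3(BJ)/def2-SVP, 6.1 eV, is smaller than the gap from the HOMO of partner B to the LUMO of partner A at B3LYP-D3(BJ)/def2-SVP, 6.9 eV.

The energies come next. Unless the sentence names something else, read every energy as enthalpy at ωB97M-V/def2-TZVP on geometries from B3LYP-D3(BJ)/def2-SVP in the gas phase and every barrier as measured from the complex of the two partners. The electronic distortion energy of partner B at B3LYP-D3(BJ)/def2-SVP in the gas phase, 32.7 kcal/mol, is larger than that of partner A, 1.6 kcal/mol. Set against this stands an electronic interaction energy of -25.1 kcal/mol between the two distorted partners at the transition state at B3LYP-D3(BJ)/def2-SVP in the gas phase. For the step as a whole the calculation has a reaction energy that comes to -30.3 kcal/mol between the minima at the two ends of the path, in enthalpy at ωB97M-V/def2-TZVP//B3LYP-D3(BJ)/def2-SVP in the gas phase. One measure of the climb is a 9.1 kcal/mol barrier above the separated molecules, in electronic energy at B3LYP-D3(BJ)/def2-SVP in the gas phase. Last of the energies stands a 22.9 kcal/mol barrier above the complex of the two partners, in enthalpy at ωB97M-V/def2-TZVP//B3LYP-D3(BJ)/def2-SVP in the gas phase. The blind forecast of 13.0 kcal/mol for the barrier in enthalpy above the complex of the two partners at ωB97M-V/def2-TZVP//B3LYP-D3(BJ)/def2-SVP in the gas phase turned out 9.9 kcal/mol too low.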